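On `N#C[C:8]#[N+:4][O-:2]` a cyano group sits on C8, which is bonded to N4, and N4 carries O2, the atom drawn with the formal negative charge. The partner is a six-membered ring with two carbonyl groups and two carbon-carbon double bonds. In `O=C1C=C(Cl)C(=O)[CH:1]=[CH:9]1` the labels mark the double bond that carries only hydrogens: C1 is bonded to the carbonyl carbon next to the chlorine-bearing carbon, and C9 to the other carbonyl carbon. In `O=C1C=CC(=O)[CH:3]=[C:5]1Cl` the labels mark the second double bond: C5 carries the chlorine, C3 carries a hydrogen, and each is bonded to a carbonyl carbon.

Which bonds can form? C8 and O2 can add across either double bond, in either sense, and that gives four paths. Path 2 forms C8-C1 and O2-C9: `N#C[C:8]#[N+:4][O-:2].O=C1C=C(Cl)C(=O)[CH:1]=[CH:9]1>>N#C[C:8]1=[N:4][O:2][C@H:9]2C(=O)C=C(Cl)C(=O)[C@@H:1]12`. Path 3 forms C8-C5 and O2-C3: `N#C[C:8]#[N+:4][O-:2].O=C1C=CC(=O)[CH:3]=[C:5]1Cl>>N#C[C:8]1=[N:4][O:2][C@@H:3]2C(=O)C=CC(=O)[C@:5]12Cl`. Path 1 forms C8-C9 and O2-C1: `N#C[C:8]#[N+:4][O-:2].O=C1C=C(Cl)C(=O)[CH:1]=[CH:9]1>>N#C[C:8]1=[N:4][O:2][C@@H:1]2C(=O)C(Cl)=CC(=O)[C@H:9]12`. Path 4 forms C8-C3 and O2-C5: `N#C[C:8]#[N+:4][O-:2].O=C1C=CC(=O)[CH:3]=[C:5]1Cl>>N#C[C:8]1=[N:4][O:2][C@@:5]2(Cl)C(=O)C=CC(=O)[C@@H:3]12`. On every path the attacked carbon-carbon double bond drops to a single bond, the C8-N4 triple bond drops to a double bond, and the reacting atoms form a ring of five atoms at the transition state.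

What would one expect from these structures? The forecaster reasoned that the chlorine would make its double bond less electrophilic than the bare one. The forecaster expected that paths 3 and 4 would lie above paths 1 and 2. The forecaster judged that path 4 would be the normal arrangement for a substituted alkene, with O2 on C5 and C8 on C3. The forecaster expected that path 3 would lie highest of all, with C8 forced onto the chlorine-bearing C5. For the bare double bond, the forecaster argued that electronics would decide. The forecaster reasoned that the chlorine should partly deactivate one carbonyl and that C9 should carry the larger lobe of the empty orbital. The forecaster expected that O2 would bond to C9 and C8 to C1, and that path 2 would lie slightly below path 1.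

Energies are given in electronic energy at ωB97M-V/def2-TZVP//B3LYP-D3(BJ)/def2-SVP in the gas phase, unless something else is named, and a barrier is counted from the separated molecules. The blind forecast that the barriers would rise in the order path 2, path 1, path 4 and path 3 holds as far as the calculation tells them apart: in rising order of the barrier in electronic energy above the separated molecules at ωB97M-V/def2-TZVP//B3LYP-D3(BJ)/def2-SVP in the gas phase: path 1, 12.8 kcal/mol, and path 2, 13.0 kcal/mol, and path 4, 13.5 kcal/mol, about the same; path 3, 16.2 kcal/mol.

How far apart do the barriers stand? The barrier in electronic energy above the separated molecules at ωB97M-V/def2-TZVP//B3LYP-D3(BJ)/def2-SVP in the gas phase of path 1 and that of path 2 lie 0.2 kcal/mol apart, which counts as about the same, and path 1 and path 2 lie too close to name a winner. Path 4 places O2 on C5, and the barrier in electronic energy above the separated molecules at ωB97M-V/def2-TZVP//B3LYP-D3(BJ)/def2-SVP in the gas phase of path 4 and that of path 1 lie 0.7 kcal/mol apart, which counts as about the same. Path 3 places C8 on C5, and the barrier in electronic energy above the separated molecules at ωB97M-V/def2-TZVP//B3LYP-D3(BJ)/def2-SVP in the gas phase of path 3 lies 3.4 kcal/mol above that of path 1. Across the four paths the calculation finds a range of 3.4 kcal/mol between the lowest and the highest value of the barrier in electronic energy above the separated molecules at ωB97M-V/def2-TZVP//B3LYP-D3(BJ)/def2-SVP in the gas phase in the series.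

How far have the new bonds come at the saddle points? By bond order is meant the Wiberg bond order in the IAO basis, at B3LYP-D3(BJ)/def2-SVP. The transition state is early in all four paths. On the double bond of C1 and C9, C8-C1 has made 32% of its change in bond order at the transition state of path 2, and O2-C9 has made 25% of its change in bond order. On the double bond of C3 and C5, C8-C5 has made 34% of its change in bond order at the transition state of path 3, and O2-C3 has made 28% of its change in bond order. Path 1 swaps the ends of the dipole across C1 and C9: C8-C9 has made 32% of its change in bond order at the transition state of path 1, and O2-C1 has made 24% of its change in bond order. Path 4 swaps them across C3 and C5: C8-C3 has made 34% of its change in bond order at the transition state of path 4, and O2-C5 has made 19% of its change in bond order.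

How evenly do the two forming bonds share the work? In rising order of the synchronicity at the transition state: path 4, 0.71; path 1, 0.86, and path 2, 0.89, and path 3, 0.91, about the same. C8-C3 is further along than O2-C5 at the transition state of path 4.

What about the products? Paths 1 and 2 leave the chlorine on a ring double bond, and paths 3 and 4 leave it on a saturated carbon at the ring fusion. In rising order of the reaction energy in electronic energy between the separate, relaxed molecules of the two sides at ωB97M-V/def2-TZVP//B3LYP-D3(BJ)/def2-SVP in the gas phase: path 4, -41.5 kcal/mol, and path 1, -40.8 kcal/mol, and path 2, -40.5 kcal/mol, about the same; path 3, -36.6 kcal/mol.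

One more set of barriers remains. Path 2 has a barrier of 9.6 kcal/mol in electronic energy above the separated molecules at B3LYP-D3(BJ)/def2-SVP in the gas phase on path 2. Path 3 has a barrier of 12.9 kcal/mol in electronic energy above the separated molecules at B3LYP-D3(BJ)/def2-SVP in the gas phase on path 3. Path 1 shows a barrier of 9.4 kcal/mol in electronic energy above the separated molecules at B3LYP-D3(BJ)/def2-SVP in the gas phase on path 1. Path 4 comes to a barrier of 9.9 kcal/mol in electronic energy above the separated molecules at B3LYP-D3(BJ)/def2-SVP in the gas phase on path 4.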